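`C=[C:5]1C[N:7](C)[C:9](=O)[O:4]1`

Four atoms do the work here: N7, C5, O4 and C9 form the ring in which the bonds change. The reaction as drawn is `C=[C:5]1C[N:7](C)[C:9](=O)[O:4]1>>C=[C:5]1C[N:7]1C.O=[C:9]=[O:4]`. The starting material is a five-membered ring holding one oxygen and one nitrogen, with a carbonyl carbon between them, an exocyclic methylene on the carbon next to the oxygen, and a methyl group on the nitrogen. In the labels, C9 is the carbonyl carbon, bonded to both O4 and N7, and C5 is the ring carbon that carries the exocyclic methylene and is bonded to O4. A ring methylene links C5 back to N7.

The product side holds two molecules. One is a three-membered ring with one nitrogen, still carrying its methyl group and its exocyclic methylene. The other is carbon dioxide. To get from one side to the other, the new bond N7-C5 forms, and C5-O4 and N7-C9 break. C9-O4 rises to a double bond, and both atoms end up in the carbon dioxide.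

So one bond forms and two break within that ring of four atoms. Anyone planning to lose carbon dioxide this way has some plain questions. How high is the barrier? Where along the path does the transition state lie? Does the path stop anywhere on the way? Do the two bonds that break go at once, or one after the other?

Three contacts are the ones to watch: the gap N7-C5 and the bonds C5-O4 and N7-C9. Bond orders are Wiberg bond orders in the IAO basis. For the energies, the level is B3LYP-D3(BJ)/def2-SVP in the gas phase and the energies are given in electronic energy, unless something else is named; a barrier is counted from the minimum at the reactant end of the path. Take these three contacts at a point on the climb. At 26% of the stretch of the path in which the bonds change the electronic energy at B3LYP-D3(BJ)/def2-SVP in the gas phase is 64.1 kcal/mol above the minimum at the reactant end of the path, with N7-C5 at 1.96 Å (bond order 0.17), C5-O4 at 1.81 Å (0.68), N7-C9 at 1.43 Å (0.99).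

Now look for the top of the climb. The transition state lies at 43% of the stretch of the path in which the bonds change, and judged by how far the bond changes have come, the transition state is central. The two breaking bonds can be compared there: at the transition state, N7-C9 is less advanced than C5-O4. How high is that top? The climb comes out as a barrier of 80.4 kcal/mol in electronic energy above the minimum at the reactant end of the path at B3LYP-D3(BJ)/def2-SVP in the gas phase. Beside it stands a barrier of 80.6 kcal/mol in electronic energy above the minimum at the reactant end of the path at ωB97M-V/def2-TZVP//B3LYP-D3(BJ)/def2-SVP in the gas phase. Is there any stopping place between the two ends? In the calculation, the path runs in one stage.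

Of the two bonds that have to break, which one goes at which point of the path? C5-O4 reaches half of its change at 34% of the stretch of the path in which the bonds change, and N7-C9 reaches half of its change at 64% of that stretch. Along the path C5-O4 changes before N7-C9.

Past the top, the same three contacts are worth reading once more, with an eye on the bond to the carbonyl carbon that still holds the nitrogen. At 75% of the stretch of the path in which the bonds change the electronic energy at B3LYP-D3(BJ)/def2-SVP in the gas phase is 53.0 kcal/mol above the minimum at the reactant end of the path, with N7-C5 at 1.44 Å (bond order 0.95), C5-O4 at 2.41 Å (0.01), N7-C9 at 1.76 Å (0.46). The point at 75% of that stretch is not the path's end: its energy stands 21.5 kcal/mol above the minimum at the product end of the path. The calculation gives a 31.5 kcal/mol reaction energy in electronic energy between the minima at the two ends of the path at B3LYP-D3(BJ)/def2-SVP in the gas phase.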